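How high is the barrier that this ring must cross on leaving its chair? An answer starts with the drawing, by sorting the atoms that move from the atoms that ride along.

`Cc1nc([NH:6][C@H:1]2[CH2:7][C@H:5]([CH3:2])[CH2:4][CH2:3][CH2:8]2)nc(-n2ccnc2C)c1[N+](=O)[O-]`

The moving part is the carbon ring C1-C8-C3-C4-C5-C7. What happens here is a cyclohexane ring moving out of its chair. C1 carries N6, a nitrogen with one hydrogen, and N6 links the ring to a pyrimidine. That pyrimidine bears a methyl group, a nitro group and an imidazole joined through one of its nitrogens, with a methyl group on the imidazole carbon beside that nitrogen. C5 carries the methyl group C2, and C7 lies between C1 and C5. The pyrimidine and everything on it stand outside the moving part and ride along on N6. A neural network potential named OrbMol v2 provided both energies and geometries. The chair is the one in which N6 on C1 is axial and C2 on C5 is equatorial. A chair with an axial group need not be the lower of the ring's two chairs.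

The forecaster read the drawing first and saw that C7 separated C1 from C5, with the groups on those carbons on opposite faces of the ring. The parent cyclohexane served as the baseline, both for the climb to the half-chair-like saddle and for the energy of the twist-boat. The axial N6 was judged to add only modest strain to the start, through gauche contacts with the axial hydrogens on C3 and C5, as nitrogen is small at the point of attachment and the aromatic ring can turn away. Leaving the chair relieved that contact, and in the twist-boat both groups could sit roughly pseudo-equatorial, so the forecaster placed the end a little below the parent value. The barrier was thought to drop by less than the end energy, as the half-chair still eclipsed bonds along C8-C3-C4-C5 and the methyl on C5 added a slight torsional cost if that carbon lay in the flattened part. A weak attraction between the aryl amine and the ring hydrogens was also thought to hold the start down a little, offsetting part of the relief. The forecaster therefore committed to a barrier slightly below the parent value and an end energy a little below the parent's.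

The calculation now supplies the numbers to set beside that forecast. The potential approximates ωB97M-V with def2-TZVPD. A chair lies at the start and a twist-boat at the end. The ring's puckering amplitude moves from 0.56 Å through 0.57 Å in the transition structure to 0.76 Å. Barriers count from the first minimum, as gas-phase electronic energy. The ring has to cross an 11.5 kcal/mol barrier. The path began from a single initial conformer. For the barrier the forecast stood at 9.8 kcal/mol, 1.7 kcal/mol too low. The second minimum sits 6.3 kcal/mol above the first. The guess of 4.6 kcal/mol for end minus start came out 1.7 kcal/mol too low. The same path carries a return barrier of 5.2 kcal/mol. This is the first leg of a ring inversion; the way on to the other chair was not computed.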